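Look at `O=[C:3]=[CH2:9].CC(C)(C(F)(F)F)[C:6]#[CH:4]>>CC(C)(C(F)(F)F)[C:6]1=[CH:4][C:3](=O)[CH2:9]1`: which bonds have to be made, and which have to give way? You have to make C9-C6 and C3-C4, and no pair of bonded atoms comes apart completely.

The step drawn here, read from left to right, is a [2+2] cycloaddition of a ketene with an alkyne to a cyclobutenone.

What are you looking at on the left? One molecule is the ketene `[CH2:9]=[C:3]=O`, the other the alkyne `[CH:4]#[C:6]C(C)(C)C(F)(F)F`. In the ketene, C9 is a methylene end with two hydrogens, double-bonded to C3, and C3 carries a doubly bonded oxygen and no hydrogen. In the alkyne, C4 is the terminal carbon with its one hydrogen. C6, at the other end of the triple bond, carries a carbon that bears two methyl groups and a trifluoromethyl group.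

And on the right? You have one molecule, the cyclobutenone `CC(C)([C:6]1=[CH:4][C:3](=O)[CH2:9]1)C(F)(F)F`, built on a four-membered ring. The carbonyl carbon C3 is bonded to both C4 and C9, and C6, with its substituent, is bonded to both C4 and C9 as well. C9-C3 drops to a single bond. C4-C6, a triple bond on the left, is a double bond in the ring.

Electronic energies in the gas phase are used throughout; only the level of the energy changes: the geometries are those of B3LYP-D3(BJ)/def2-SVP; a reaction energy is the difference between the separate, relaxed molecules of the two sides.

This step's reaction energy reads -43.5 kcal/mol at B3LYP-D3(BJ)/def2-SVP and -40.1 kcal/mol at ωB97M-V/def2-TZVP; the shift is +3.4 kcal/mol.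

For this class (76 counted steps), shifts run from +0.3 kcal/mol to +3.5 kcal/mol in eight cases of ten, with a median of +2.2 kcal/mol; this step is among those counted and lies inside that span.

As to a further step of the class, the estimate of the reaction energy at ωB97M-V/def2-TZVP is the value at B3LYP-D3(BJ)/def2-SVP plus 2.2 kcal/mol, allowing 1.9 kcal/mol, as far as that span reaches from the median; such a margin covers the move from one level to the other and says nothing of the error left at the second.

This step by the rule: -43.5 kcal/mol plus 2.2 kcal/mol comes to -41.3 kcal/mol, against -40.1 kcal/mol at ωB97M-V/def2-TZVP; 1.2 kcal/mol apart, inside the margin.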